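The question: how high is the barrier of this step, and what do the bonds to the moving protons look like at its transition state? `CCCn1ncc(C2=CCC[N@H+:10]([C@@:4](Oc3ccccc3)(OC(C)(C)C)[O-:7])C2)n1.[c:11]1(=[O:5])cccc[nH:1]1>>CC(C)(C)O[C@@:4]([N:10]1CCC=C(c2cnn(n2)CCC)C1)(Oc1ccccc1)[OH:7].[OH:5][c:11]1cccc[n:1]1`

The forecaster could see the structures, the bonds that change, the level, the medium and what was asked; it could see no number of the calculation. As drawn, the step is a proton relay by way of 2-pyridone which converts a zwitterionic tetrahedral adduct into the neutral one. In the substrate, N10 bears H10 and a positive charge, and O7 on C4 bears a negative charge. C4 also bears a phenoxy and a tert-butoxy group. In the pyridone, N1 bears H1, and C11 bears O5 through a double bond. As drawn, O7-H1 and H10-O5 form, while N10-H10 and N1-H1 break.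

The forecaster reasoned that the charge-separated adduct is very poorly stabilised in the gas phase. The forecaster judged O7 a strong base and N10 a strong acid. It expected the pyridone to lie across this pair in a cyclic arrangement of weak contacts, and it expected a tightly bound reactant side. Neutralising the charges should release much more energy than the tautomer costs. The step should therefore be strongly downhill, with an early transition state. The forecaster concluded that the strong binding should leave only a shallow well on the reactant side, and that the barrier should rest on this shallow well. For the two protons, the forecaster expected a concerted shift with H1 in front. It thought O7 the most powerful driver. An early, exothermic transfer should place H1 between N1 and O7 at the saddle point, closer to N1.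

The origin of both energies and geometries is the neural network potential OrbMol v2. Counting starts at the path's first minimum, with gas-phase electronic energy; at the start of the path the molecules form one complex. For the step drawn, the calculation yields a barrier that comes to 6.8 kcal/mol. The blind guess of 3.0 kcal/mol for the barrier ended up 3.8 kcal/mol too low. The barrier is counted from a single conformer and arrangement of the partners, and a lower one is not ruled out.

Next come the bonds. The Wiberg bond orders were computed with GFN2-xTB. On the side of H10, the reactant has an N10-H10 separation of 1.05 Å at the path's start. The saddle point shows N10-H10 of length 1.14 Å at the saddle point and an H10-O5 distance of 1.41 Å in the transition structure. Its bond orders include N10-H10 with a bond order of 0.63 and H10-O5 with a bond order of 0.25. Beside them stand C4-O7 with a bond order of 1.10 and O5-C11 with a bond order of 1.35. The product has H10-O5 of length 1.00 Å in the path's last minimum.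

On the side of H1, the pyridone in the reactant has N1-H1 measuring 1.04 Å in the path's first minimum. The optimised saddle point has N1-H1 measuring 1.45 Å at the saddle point. The forecast of 1.18 Å for N1-H1 was 0.27 Å too short. That bond carries N1-H1 with a bond order of 0.26, and its partner on the substrate carries O7-H1 with a bond order of 0.60. In the product, the computation yields O7-H1 of length 1.00 Å at the product end. The computed saddle point has O7-H1 at 1.09 Å at the saddle. The guess of 1.35 Å for O7-H1 proved 0.26 Å too long. The potential was trained to match ωB97M-V in def2-TZVPD. The energy of the saddle point was lowered by three tenths of a kcal/mol, a shift fitted to DFT on related steps. The electronic energies contain no zero-point energy, while a hydrogen moves in this step.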